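Start with the ring of atoms in which the bonds change, and write the step down so that you can count them: `CC(=O)[C:4]#[N+:2][N-:5]C.CO[C:3]#[C:8]C>>CO[c:3]1[c:4](C(C)=O)[n:2][n:5](C)[c:8]1C`. At the saddle point the reacting atoms form a ring of five: C4, N2 and N5 from `C[N-][N+]#CC(C)=O`, C3 and C8 from `CC#COC`. The step drawn here, read from left to right, is a 1,3-dipolar cycloaddition of a nitrile imine to an alkyne.

What can you read off the drawing? C4 carries the acetyl group, N2 the formal positive charge, and N5 the formal negative charge and a methyl group. C3 carries the methoxy group and C8 a methyl group. Which bonds are new? C4-C3 and N5-C8: two bonds form, and the product `COc1c(C(C)=O)nn(C)c1C` has a closed five-membered ring with all of those atoms in it.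

Where does the saddle point come from? The saddle point and the minima on both sides were optimised at B3LYP-D3(BJ)/def2-SVP in the gas phase. Every other level here is a single point on those structures. That leaves you with open questions. What does each other level do to the barrier of this step? How high is the barrier at each one? And what energy separates the two sides of the reaction?

What follows is electronic energy at B3LYP-D3(BJ)/def2-SVP in the gas phase, with each barrier counted from the separated molecules, wherever nothing else is named. Take the levels one after another. First, going from B3LYP-D3(BJ)/def2-SVP to B3LYP/6-31G(d)//B3LYP-D3(BJ)/def2-SVP, in electronic energy in the gas phase, raises the barrier, counted from the separated molecules, by 5.9 kcal/mol. Next in line, going from B3LYP-D3(BJ)/def2-SVP to B3LYP-D3(BJ)/6-31G(d)//B3LYP-D3(BJ)/def2-SVP, in electronic energy in the gas phase, lowers the barrier, counted from the separated molecules, by 1.4 kcal/mol. For the third single point, going from B3LYP-D3(BJ)/def2-SVP to M06-2X/6-311+G(d,p)//B3LYP-D3(BJ)/def2-SVP, in electronic energy in the gas phase, raises the barrier, counted from the separated molecules, by 4.1 kcal/mol. For the fourth, going from B3LYP-D3(BJ)/def2-SVP to PBE0-D3(BJ)/def2-SVP//B3LYP-D3(BJ)/def2-SVP, in electronic energy in the gas phase, moves the barrier, counted from the separated molecules, by 0.2 kcal/mol: the two values count as about the same. For the fifth, going from B3LYP-D3(BJ)/def2-SVP to ωB97X-D/6-311+G(d,p)//B3LYP-D3(BJ)/def2-SVP, in electronic energy in the gas phase, raises the barrier, counted from the separated molecules, by 4.5 kcal/mol.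

And the barriers themselves? Taken level by level, the barrier in electronic energy above the separated molecules in the gas phase, always with the saddle point and the minima on both sides as optimised at B3LYP-D3(BJ)/def2-SVP, comes to 6.3 kcal/mol at B3LYP-D3(BJ)/def2-SVP, 12.2 kcal/mol at B3LYP/6-31G(d), 4.9 kcal/mol at B3LYP-D3(BJ)/6-31G(d), 10.4 kcal/mol at M06-2X/6-311+G(d,p), 6.5 kcal/mol at PBE0-D3(BJ)/def2-SVP and 10.8 kcal/mol at ωB97X-D/6-311+G(d,p).

Now look at the two ends of the step, the separated molecules on the left and the product on the right. What lies between them? Start from the optimisation's own numbers: the calculation yields a reaction energy of -116.9 kcal/mol at B3LYP-D3(BJ)/def2-SVP in the gas phase, in electronic energy, between the separate, relaxed molecules of the two sides. For the first single point there is a reaction energy of -108.5 kcal/mol at B3LYP/6-31G(d)//B3LYP-D3(BJ)/def2-SVP in the gas phase, in electronic energy, between the separate, relaxed molecules of the two sides. The second has a reaction energy of -117.0 kcal/mol at B3LYP-D3(BJ)/6-31G(d)//B3LYP-D3(BJ)/def2-SVP in the gas phase, in electronic energy, between the separate, relaxed molecules of the two sides. The third has a reaction energy of -115.8 kcal/mol at M06-2X/6-311+G(d,p)//B3LYP-D3(BJ)/def2-SVP in the gas phase, in electronic energy, between the separate, relaxed molecules of the two sides. The fourth has a reaction energy of -126.9 kcal/mol at PBE0-D3(BJ)/def2-SVP//B3LYP-D3(BJ)/def2-SVP in the gas phase, in electronic energy, between the separate, relaxed molecules of the two sides. The fifth has a reaction energy of -118.0 kcal/mol at ωB97X-D/6-311+G(d,p)//B3LYP-D3(BJ)/def2-SVP in the gas phase, in electronic energy, between the separate, relaxed molecules of the two sides.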